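Which groups sit on and next to the reacting atoms of `C[C:4](=O)[C@@:9]1(C)[CH:5]=[CH:3][C:6](C(=O)C(F)(F)F)=[CH:1]1>>C[C:4](=O)[C@@H:5]1[C:9](C)=[CH:1][C:6](C(=O)C(F)(F)F)=[CH:3]1`? C9 bears a methyl group and an acetyl group, whose carbonyl carbon is C4, and in the ring it is joined to C5 and C1. C5, C3 and C1 each bear one hydrogen. C6 bears a trifluoroacetyl group, and the bonds inside that group stay as drawn on both sides.

As drawn, from left to right, this step is a [1,5]-sigmatropic shift of an acyl group around a cyclopentadiene ring.

What is the reactant's ring? It is a ring of five carbons. Its two double bonds are C5-C3 and C6-C1, linked by the single bond C3-C6. C9 closes the ring as its one carbon with four bonds to carbon, and it is a stereocentre as drawn.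

Which bonds to the acyl carbon change? C4-C9 breaks and C4-C5 forms, so the acetyl group passes from C9 to its ring neighbour C5. C4 keeps its methyl group and its oxygen.

Which ring bonds change? C5-C3 drops to a single bond, and C6-C1 drops to a single bond. C9-C1 rises to a double bond, and C3-C6 rises to a double bond.

What is new in the product? C5 is now the ring's stereocentre, bearing the acetyl group and its hydrogen. C9 bears the methyl group alone, and the double bond at C6, the carbon with the trifluoroacetyl group, now runs to C3.

The geometries come from B3LYP-D3(BJ)/def2-SVP; the barriers, electronic energies in the gas phase, count from the reactant at its lowest located minimum. 0.0 kcal/mol: by so much this step's barrier moves from B3LYP-D3(BJ)/def2-SVP, 25.0 kcal/mol, to B3LYP-D3(BJ)/def2-TZVP, 25.0 kcal/mol. For that change the class's median is +0.3 kcal/mol over 136 steps computed alike; eight of ten lie between -0.4 kcal/mol and +0.8 kcal/mol; this step lies inside that span. Between B3LYP-D3(BJ)/def2-SVP and B3LYP-D3(BJ)/def2-TZVP the class's median move is small, +0.3 kcal/mol: on a next step of this class computed alike it is the allowance that counts: 0.7 kcal/mol around the barrier at B3LYP-D3(BJ)/def2-SVP with the median added, as in eight of ten or more of these steps. For this step the sum is 25.3 kcal/mol and the barrier at B3LYP-D3(BJ)/def2-TZVP 25.0 kcal/mol: 0.3 kcal/mol apart, within the allowance; with nothing added the two barriers lie 0.0 kcal/mol apart; this step is one of the 136 steps counted.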